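`CCCC1(CCC)C[C:8](=[O+:2][O-:9])C1`

At C8 one bond has to be made: C8-O9 forms. C8-O2 drops to a single bond in the same step. The formal plus on O2 and the formal minus on O9 are gone from the drawing on the right-hand side. As drawn, the reaction is `CCCC1(CCC)C[C:8](=[O+:2][O-:9])C1>>CCCC1(CCC)C[C:8]2(C1)[O:2][O:9]2`. The step drawn here, read from left to right, is a closure of a carbonyl oxide to a dioxirane.

The reactant is built on a four-membered carbon ring. One ring carbon bears two propyl groups, and the ring carbon across from it is C8. Between these two stands a methylene group on either side. C8 has three neighbours in the reactant: those two methylene carbons and O2. O2 is joined to C8 and to O9, and O9 has O2 as its one neighbour. The atoms C8, O2 and O9 form a chain, and the step joins its two ends, with no atom from outside. In the product C8 has four neighbours, the same three and O9.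

The product keeps the four-membered ring and adds a three-membered ring, and the two rings share one carbon. The two propyl groups are drawn alike on both sides.

The drawing gives the bonds that change. The height of the path and the places along it come from the calculation. For the numbers, unless something else is named, an energy here is an electronic energy at B3LYP-D3(BJ)/def2-SVP in the gas phase and a barrier is counted from the minimum at the reactant end of the path. In the same way, by bond order is meant the Wiberg bond order in the IAO basis, by charge the IAO charge.

Where does the transition state lie? The transition state comes at 7% of the stretch of the path in which the bonds change. The bond to look at is C8-O9, the one that forms. Once 7% of the stretch of the path in which the bonds change lies behind, the electronic energy at B3LYP-D3(BJ)/def2-SVP in the gas phase has come to 19.7 kcal/mol above the minimum at the reactant end of the path; C8-O9 measures 1.97 Å (bond order 0.37).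

How high is the barrier? The calculation gives a barrier of 19.7 kcal/mol at B3LYP-D3(BJ)/def2-SVP in the gas phase, in electronic energy, above the minimum at the reactant end of the path. Beside it stands a barrier of 17.1 kcal/mol at ωB97M-V/def2-TZVP//B3LYP-D3(BJ)/def2-SVP in the gas phase, in electronic energy, above the minimum at the reactant end of the path. The path runs in one stage.

How far has the forming bond come at the transition state? Early or late is judged here by the bond order: the forming bond has come 12% of its way at the transition state (early under 40%, late over 60%), which makes it early; the place on the way, in per cent of the stretch, is a second measure.

And where on the stretch does C8-O9 pass the middle of its change? C8-O9 reaches half of its change at 40% of the stretch of the path in which the bonds change.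

Then the bond to look at is C8-O9. Once 72% of the stretch of the path in which the bonds change lies behind, the electronic energy at B3LYP-D3(BJ)/def2-SVP in the gas phase has come to 1.9 kcal/mol above the minimum at the reactant end of the path; C8-O9 measures 1.59 Å (bond order 0.81).

At 72% of that stretch the path is not yet at its end: the energy there lies 23.1 kcal/mol above the minimum at the product end of the path. The step has a reaction energy of -21.2 kcal/mol at B3LYP-D3(BJ)/def2-SVP in the gas phase, in electronic energy, between the minima at the two ends of the path.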